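`C[C:5](C)=[S+:4][O-:1].COC[C:7](C(=O)OC)=[CH2:8]>>COC[C@@:7]1(C(=O)OC)[O:1][S:4][C:5](C)(C)[CH2:8]1`

`C[C:5](C)=[S+:4][O-:1].CC[C:7](C(=O)OC)=[CH2:8]>>CC[C@:7]1(C(=O)OC)[O:1][S:4][C:5](C)(C)[CH2:8]1`

One class holds both reactions shown: taken from left to right as drawn, either one is a 1,3-dipolar cycloaddition of a sulfine (a thiocarbonyl oxide) to an alkene.

Both reactions have the same sulfine on the left-hand side: C5 carries two methyl groups and is double-bonded to S4, S4 is bonded to O1, and the drawing places a positive formal charge on S4 and a negative one on O1. The second molecule on that side is, in each case, an alkene with a methylene end at C8 and a methoxycarbonyl group on C7. The right-hand side of each reaction is one molecule, built on a ring of five atoms: O1, S4, C5, C8 and C7 in that sequence around the ring, with no formal charges. Two bonds are new there, C5-C8 and O1-C7. C5-S4 drops to a single bond, and C8-C7 drops to a single bond. The two reactions differ in one group, on C7: the methoxymethyl member carries a methoxymethyl group there, the ethyl member an ethyl group. Both groups are attached through a methylene carbon; beyond it the methoxymethyl group continues with an oxygen and a methyl, the ethyl group with a methyl. On the left-hand side the group is on an alkene carbon, on the right-hand side on the ring carbon bonded to O1 and C8; on either side, C7 is an atom whose bonds change.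

Two reaction energies within 1.0 kcal/mol of each other are too close to call; otherwise the more negative one is named as the lower; in the solvent model no structure is relaxed again: reactants and products stand as optimised in the gas phase; only the medium changes; the reaction energies stay electronic and at B3LYP-D3(BJ)/def2-SVP; a reaction energy is, for both members, the difference between the separate, relaxed molecules of the two sides, left-hand side subtracted from right-hand side. The methoxymethyl member's reaction energy in the gas phase amounts to -37.5 kcal/mol, the ethyl member's to -38.2 kcal/mol; with a difference of 0.7 kcal/mol no lower member is named. In a conductor-like polarizable continuum model of acetonitrile the reaction energy of the methoxymethyl member is -33.5 kcal/mol and that of the ethyl member -34.7 kcal/mol: the ethyl member is lower in reaction energy by 1.2 kcal/mol. The difference, the ethyl member's reaction energy less the methoxymethyl member's, is what a formal exchange would cost or give: the ethyl member's reaction forwards together with the methoxymethyl member's backwards. On going from the gas phase to the conductor-like model of acetonitrile the reaction energy of the methoxymethyl member shifts by +4.0 kcal/mol, the one of the ethyl member by +3.5 kcal/mol; that takes the difference from -0.7 kcal/mol to -1.2 kcal/mol: a change of 0.5 kcal/mol. The count for this class covers 480 pairs built from 376 reactions: a pair's difference changes by a median of 0.6 kcal/mol, against 3.4 kcal/mol for a reaction energy alone, both as sizes; in eight pairs out of ten the change is 1.1 kcal/mol or less; of 374 pairs with a lower member in the gas phase, that member is still the lower in the conductor-like model of acetonitrile in 338, the other one in none, and the call is too close in 36; this pair is one of the pairs counted for the class. If a pair is a new one of this class, the difference in the conductor-like model of acetonitrile can be put equal to the one in the gas phase, a rule that is off by 1.1 kcal/mol or less eight times out of ten; the lower member stays the lower in 338 of 374 pairs that can be ranked; for a single reaction energy the median shift is 3.4 kcal/mol: at least twice a difference's 0.6 kcal/mol; the 1.1 kcal/mol reflects how the differences scatter, not how accurate the continuum model is. Held against that rule, this pair's difference changes by 0.5 kcal/mol, within the rule's 1.1 kcal/mol; no ranking can be given in the gas phase; in the conductor-like model of acetonitrile the ethyl member is the lower.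

How often such an estimate holds was counted on some computed cases of the class; for further cases it may hold less often.

The def2-SVP basis is too small for the bonds of oxidised sulfur. With the geometries unchanged, a better level, ωB97M-V/def2-TZVP, gives gas-phase reaction energies of -30.9 kcal/mol for the methoxymethyl member and -31.7 kcal/mol for the ethyl member.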